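How high is the barrier in `c1c(cc(F)c(F)c1)CCSc1cccc2c1CC[C@@H]2NC[C:1]#[CH:8].c1cc(ccc1C[N:7]=[N+:9]=[N-:3])F>>Fc1ccc(CCSc2cccc3c2CC[C@@H]3NC[c:1]2[n:3][n:9][n:7]([cH:8]2)Cc2ccc(cc2)F)cc1F`, and what does its transition state look like?

The drawing shows a cycloaddition of an azide to a terminal alkyne that gives the 1,4-triazole.

The drawn structures give the answer its frame. In the substrate, C8 is the terminal alkyne carbon and bears one hydrogen, and C1 is its inner neighbour. C1 carries a methylene group bonded to a secondary amine nitrogen, and that nitrogen is bonded to the stereocentre of a fused five-membered ring. The benzene ring of the same fused system carries a thioether with a difluorophenylethyl group. In the fluorobenzyl azide, the three nitrogens stand in a row: N7 bears the benzylic methylene group, N9 is the central atom with the formal positive charge, and N3 is the terminal atom with the formal negative charge.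

Between the reactants and the product, C8-N7 forms and C1-N3 forms. C8-C1, N7-N9 and N9-N3 remain bonded in the product. The product holds a five-membered triazole ring, with the fluorobenzyl group on one nitrogen and the amine side chain on a ring carbon. The neural network potential OrbMol v2 provided coordinates and energies. The potential stands in for ωB97M-V with def2-TZVPD. Geometries and energies both carry a correction from a small network taught on related steps at the potential's target DFT level.

For the bonding, Wiberg bond orders and charges were taken from GFN2-xTB. Does one new bond stand apart from the other at the transition state? C8-N7 at the saddle point, 2.14 Å, and C1-N3, 2.16 Å, are about the same. The bond orders give a bond order of 0.25 for C8-N7 at the saddle point and a bond order of 0.27 for C1-N3. What has become of the multiple bonds of the reactants? The alkyne shows a bond order of 2.58 for C8-C1 in the transition structure, and the azide shows a bond order of 1.46 for N7-N9 and a bond order of 2.07 for N9-N3. On the product side, the new bonds show C8-N7 at 1.35 Å at the end of the path and C1-N3 measuring 1.36 Å in the path's last minimum.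

Has charge moved between the partners? The substrate has given up electron density at the transition state, and the fluorobenzyl azide has taken up electron density at the saddle point.

What remains is the height of the step. For the energies, counting starts at the partners' complex, with gas-phase electronic energy. For the climb to the transition state, the calculation gives a 22.7 kcal/mol barrier. Where does the step finish? The product side comes with a -73.9 kcal/mol reaction energy, between the path's two minima. The barrier is counted from one conformer and arrangement of the partners, and a lower one may exist.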